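The forecaster thought first of a cramped ring on seeing these two molecules. To the forecaster, the four reacting atoms would have to change their bonds inside a closed loop, and it reasoned that a closed-shell migration of this kind should cost a great deal in the gas phase. The forecaster argued, mistakenly, that the amino group would push electrons toward the attacking carbon (the group sits on that carbon and pushes them toward the far alkene carbon), and it held that the hydroxyl group should leave the carbonyl carbon readily enough to keep the cost from going beyond that. On the thermodynamics, the forecaster reasoned that both reactants would give up their conjugation, so the step should run against the energy gradient. The forecaster inferred that the transition state should therefore be late. It expected the breaking carbon-oxygen bond to be strongly stretched, and it expected the forming carbon-oxygen bond to be somewhat tighter than the breaking one.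

Let us draw it on the board before we look at anything else. To name the two molecules, partner A is `C[C:8](=O)[OH:7]`, which bears O7 and C8, and partner B is `N/[CH:1]=[CH:6]/O`, which bears C1 and C6. The whole reaction is `C[C:8](=O)[OH:7].N/[CH:1]=[CH:6]/O>>C[C:8](=O)[CH:1](N)[CH:6](O)[OH:7]`, and the product is `C[C:8](=O)[CH:1](N)[CH:6](O)[OH:7]`. Reading the drawing, C8-C1 forms, O7-C6 forms, and C8-O7 breaks. The acetyl carbon ends up on the carbon that bears the amino group, and the hydroxyl group ends up on the carbon that already bears one. The atoms C8, C1, C6 and O7 close a ring of four at the transition state.

Now we ask what that ring looks like. The calculation gives 1.77 Å for C8-C1 and 2.06 Å for O7-C6 and 1.60 Å for C8-O7 at the transition state. For a sense of the end points, the calculation finds C8-O7 measuring 1.35 Å at the reactant end of the path, and on the other side O7-C6 measuring 1.40 Å at the product end of the path. The saddle point carries a single imaginary frequency of 559i cm-1.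

How far has each bond travelled? A word on conventions: the charges are IAO charges and the bond orders are of Wiberg's kind, in the IAO basis, at B3LYP-D3(BJ)/def2-SVP. By that yardstick, C8-C1 stands at 66% of its change in bond order at the transition state, while O7-C6 stands at 28% of its change in bond order. For the bond that is given up, C8-O7 stands at 40% of its change in bond order. Across the set, the three forming and breaking bonds have made 45% of their change in bond order on average. As for the course of events, along the path the bonds change in one stage, and along the path O7-C6 lags behind C8-C1.

Which way does charge flow between the two? The calculation says that partner B has given up 0.35 e of charge at the transition state. On the orbital side, the gap from the HOMO of partner B to the LUMO of partner A at B3LYP-D3(BJ)/def2-SVP, 5.2 eV, is smaller than the gap from the HOMO of partner A to the LUMO of partner B at B3LYP-D3(BJ)/def2-SVP, 8.9 eV.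

Then the question of height. For the convention, energies are given in electronic energy at ωB97M-V/def2-TZVP//B3LYP-D3(BJ)/def2-SVP in the gas phase, unless something else is named, and a barrier is counted from the separated molecules. The calculation gives a barrier of 42.9 kcal/mol in electronic energy above the separated molecules at ωB97M-V/def2-TZVP//B3LYP-D3(BJ)/def2-SVP in the gas phase. We can also ask what bending each molecule into its shape at the saddle point costs: the electronic distortion energy of partner B at B3LYP-D3(BJ)/def2-SVP in the gas phase, 18.6 kcal/mol, is smaller than that of partner A, 39.9 kcal/mol. Against that the calculation sets an electronic interaction energy of -18.2 kcal/mol between the two distorted partners at the transition state at B3LYP-D3(BJ)/def2-SVP in the gas phase.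

That leaves us to go through the guesses one by one. On the height: the blind forecast of 40.0 kcal/mol for the barrier in electronic energy above the separated molecules at ωB97M-V/def2-TZVP//B3LYP-D3(BJ)/def2-SVP in the gas phase came out 2.9 kcal/mol too low. On where the saddle point sits along the way: the blind forecast that the transition state would be late does not hold: the transition state is central. On the new bond to oxygen: the blind forecast of 1.90 Å for O7-C6 at the transition state came out 0.16 Å too short. On the old bond to oxygen: the forecast of 2.00 Å for C8-O7 came out 0.40 Å too long.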